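Notes to self. Made and broken in this step, as drawn in `[H]/[N:6]=[N:7]/[C:1](C)=[C:8](/O)[CH2:4]C>>[H]/[O+]=[C-:8]/[C:1](C)=[N:7]\[NH:6][CH2:4]C`: C4-N6 forms and C4-C8 breaks. The ethyl group moves from C8 to N6, the nitrogen that carries the hydrogen. Four other bonds change order along the way: C8-C1 drops to a single bond, N7-N6 drops to a single bond, C1-N7 rises to a double bond, and C8-O, as drawn, rises to a double bond. The hydroxyl oxygen stays on C8, and the product is drawn with a positive charge on that oxygen and a negative charge on C8.

The saddle point was optimised at B3LYP-D3(BJ)/def2-SVP, and so were the minima on both sides; every other level here is a single point on those geometries. At the saddle point the reacting atoms C4, N6, N7, C1 and C8 form a ring of five atoms. What is open? How high does this saddle point stand above the reactant end at each level? How far does each change of level move that number? And where does the product end lie at each level? One convention for all that comes: energies are given in electronic energy at B3LYP-D3(BJ)/def2-SVP in the gas phase, unless something else is named, and a barrier is counted from the minimum at the reactant end of the path.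

Start with the level that shares its basis set with the geometry's level. In electronic energy in the gas phase, the change from B3LYP-D3(BJ)/def2-SVP to B3LYP/def2-SVP//B3LYP-D3(BJ)/def2-SVP moves the barrier, counted from the minimum at the reactant end of the path, by 0.1 kcal/mol, which counts as about the same. Now the two levels that share a second basis set, one functional after the other. In electronic energy in the gas phase, the change from B3LYP-D3(BJ)/def2-SVP to M06-2X/def2-TZVP//B3LYP-D3(BJ)/def2-SVP raises the barrier, counted from the minimum at the reactant end of the path, by 5.8 kcal/mol. For the last of the three, in electronic energy in the gas phase, the change from B3LYP-D3(BJ)/def2-SVP to ωB97M-V/def2-TZVP//B3LYP-D3(BJ)/def2-SVP raises the barrier, counted from the minimum at the reactant end of the path, by 4.7 kcal/mol.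

Those were the shifts; now the barriers themselves for this one saddle point, level by level. The barrier in electronic energy above the minimum at the reactant end of the path in the gas phase, always with the saddle point and the minima on both sides as optimised at B3LYP-D3(BJ)/def2-SVP, comes to 87.9 kcal/mol at B3LYP-D3(BJ)/def2-SVP, 87.7 kcal/mol at B3LYP/def2-SVP, 93.7 kcal/mol at M06-2X/def2-TZVP and 92.6 kcal/mol at ωB97M-V/def2-TZVP.

Now the product end of the path, level by level in the same order. The list opens with a reaction energy in electronic energy between the minima at the two ends of the path at B3LYP-D3(BJ)/def2-SVP in the gas phase that comes to 37.4 kcal/mol. Next comes a reaction energy in electronic energy between the minima at the two ends of the path at B3LYP/def2-SVP//B3LYP-D3(BJ)/def2-SVP in the gas phase that comes to 36.6 kcal/mol. Then comes a reaction energy in electronic energy between the minima at the two ends of the path at M06-2X/def2-TZVP//B3LYP-D3(BJ)/def2-SVP in the gas phase that comes to 40.2 kcal/mol. The list closes with a reaction energy in electronic energy between the minima at the two ends of the path at ωB97M-V/def2-TZVP//B3LYP-D3(BJ)/def2-SVP in the gas phase that comes to 39.8 kcal/mol.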